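Start with the structures as drawn, with the reacting atoms numbered: `c1cc(N/N=N/c2ccc(cc2)/C(=N\[H])N)ccc1[C:4]#[CH:6].C1C(CCCC1)[N:5]=[N+:2]=[N-:3]>>[c:4]1([n:5]([n:2][n:3][cH:6]1)C1CCCCC1)-c1ccc(N/N=N/c2ccc(cc2)/C(=N\[H])N)cc1`. In the substrate, C4 and C6 are the two alkyne carbons. C4 carries an aryl ring, and C6 carries only a hydrogen. That aryl ring links through a chain of three nitrogens to a second benzene ring, which bears an amidine group. In the cyclohexyl azide, N5 carries the cyclohexyl ring, N2 is the middle nitrogen with the formal plus charge, and N3 is the bare terminal nitrogen with the formal minus charge. Read left to right, the step is a cycloaddition of an azide to a terminal alkyne that gives the 1,5-triazole. Two bonds form, C6-N3 and C4-N5. In the product, C4 and N5 are neighbours in a new five-membered ring, and the aryl ring and the cyclohexyl ring stand on those adjacent atoms.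

The forecaster saw the drawings, the bonds that change, the method and what was asked, but no number. The forecaster reasoned that the azide had to bend and the alkyne had to distort before much bonding was gained. It expected the aryl group to offer only modest help through conjugation. The forecaster thought that contact between the cyclohexyl group and the aryl ring should add a little to the barrier. The forecaster expected C6-N3 to be the shorter forming bond at the transition state, since it saw C6 as open and N3 as unencumbered. It reasoned that contact between the two rings would keep C4-N5 long. Behind both geometries and energies stands a neural network potential named OrbMol v2. The potential approximates ωB97M-V with def2-TZVPD. A small network taught on like steps at the potential's target DFT level corrected geometries and energies alike.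

How long are the two forming bonds at the saddle point? C6-N3 at the saddle, 2.13 Å, and C4-N5, 2.15 Å, are about the same. The blind forecast of 2.06 Å for C6-N3 at the saddle is 0.07 Å shorter than the calculated value. On the side of the cyclohexyl group, the guess of 2.30 Å for C4-N5 is 0.15 Å longer than the calculated value. For scale, compare a C6-N3 distance of 1.35 Å at the product end of the path and a C4-N5 distance of 1.36 Å at the path's product end.

Next, the bond orders. GFN2-xTB supplied the Wiberg bond orders and the charges. The saddle point shows a bond order of 0.30 for C6-N3 at the saddle and a bond order of 0.23 for C4-N5. Inside the alkyne and the azide, the same structure has a bond order of 2.53 for C6-C4, a bond order of 1.47 for N5-N2 and a bond order of 2.07 for N2-N3.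

What is the barrier? Energies are gas-phase electronic energy, measured from the complex of both partners. The calculation arrives at a barrier of 24.7 kcal/mol. The blind forecast of 22.0 kcal/mol for the barrier lies 2.7 kcal/mol under the calculated value. For the step as a whole, the computed figure is a -67.8 kcal/mol reaction energy, between the path's two minima. Only one starting arrangement and conformer of the partners was followed.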